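In `CCC(=O)[N-:5][N+:3](C)=[CH2:4]`, N5 bears the negative formal charge and a propanoyl group, N3 bears the positive charge and a methyl group, and the methylene carbon C4 is double-bonded to N3. In `c1cc([C:9]#[CH:7])co1`, C9 carries a furan ring and C7 is the terminal carbon of the triple bond. The reaction as drawn is `CCC(=O)[N-:5][N+:3](C)=[CH2:4].c1cc([C:9]#[CH:7])co1>>CCC(=O)[N:5]1[N:3](C)[CH2:4][CH:7]=[C:9]1c1ccoc1`.

The step drawn here, read from left to right, is a 1,3-dipolar cycloaddition of an azomethine imine to an alkyne.

Two bonds form, C4-C7 and N5-C9, and C4-N3 drops to a single bond. The product has a double bond between C7 and C9. The product holds a five-membered ring.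

The forecaster reasoned that the acyl group on N5 stabilised the dipole and raised the cost of distorting it. It also expected the alkyne to be somewhat less reactive than an alkene because its linear triple bond must bend. The forecaster thought the furan ring on C9 would help a little by stabilising developing charge at C7, but it mistook the site: the ring is placed to stabilise charge at C9. For the whole step, the forecaster reasoned that two new single bonds would replace two pi components and that a double bond conjugated with the furan ring would remain. It expected the step to release energy, offset somewhat by the lost stabilisation of the dipole and by the closing of the ring.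

The setting, unless another is named: electronic energy, ωB97M-V/def2-TZVP//B3LYP-D3(BJ)/def2-SVP, the gas phase, with a barrier measured from the separated molecules.

For the saddle point that joins these two molecules, the calculation gives a barrier that comes to 13.1 kcal/mol in electronic energy above the separated molecules at ωB97M-V/def2-TZVP//B3LYP-D3(BJ)/def2-SVP in the gas phase. The blind forecast of 19.0 kcal/mol for the barrier in electronic energy above the separated molecules at ωB97M-V/def2-TZVP//B3LYP-D3(BJ)/def2-SVP in the gas phase was 5.9 kcal/mol too high.

Another zero is available in the complex that the two partners form, and it yields a barrier that comes to 13.6 kcal/mol in electronic energy above the complex of the two partners at ωB97M-V/def2-TZVP//B3LYP-D3(BJ)/def2-SVP in the gas phase. For the distance between the two zeros, counted from the complex of the two partners the barrier in electronic energy at B3LYP-D3(BJ)/def2-SVP in the gas phase is 2.7 kcal/mol higher than counted from the separated molecules. Keep basis-set superposition in mind: with a double-zeta basis, partners that sit close use each other's basis functions, so the complex and the saddle point both come out a few kcal/mol too low relative to the separated molecules.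

The next variable is the method.

With the saddle point and the minima on both sides kept as optimised at B3LYP-D3(BJ)/def2-SVP, the barrier in electronic energy above the separated molecules in the gas phase comes to 6.9 kcal/mol at B3LYP-D3(BJ)/def2-SVP, 5.7 kcal/mol at B3LYP-D3(BJ)/6-31G(d), 6.3 kcal/mol at PBE0-D3(BJ)/def2-SVP, 8.9 kcal/mol at PBE0-D3(BJ)/def2-TZVP and 13.1 kcal/mol at ωB97M-V/def2-TZVP. Taken singly, going from B3LYP-D3(BJ)/def2-SVP to B3LYP-D3(BJ)/6-31G(d)//B3LYP-D3(BJ)/def2-SVP, in electronic energy in the gas phase, lowers the barrier, counted from the separated molecules, by 1.2 kcal/mol. Two shifts remain in this comparison: going from B3LYP-D3(BJ)/def2-SVP to PBE0-D3(BJ)/def2-SVP//B3LYP-D3(BJ)/def2-SVP, in electronic energy in the gas phase, moves the barrier, counted from the separated molecules, by 0.6 kcal/mol: the two values count as about the same; going from B3LYP-D3(BJ)/def2-SVP to PBE0-D3(BJ)/def2-TZVP//B3LYP-D3(BJ)/def2-SVP, in electronic energy in the gas phase, raises the barrier, counted from the separated molecules, by 2.0 kcal/mol.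

Continuum media come last: the barrier, counted from the separated molecules, rises by 1.7 kcal/mol on the way from the gas phase into a conductor-like polarizable continuum model of acetonitrile, at B3LYP-D3(BJ)/def2-SVP, in electronic energy. For the second model of the same solvent, the barrier, counted from the separated molecules, moves by 1.0 kcal/mol on the way from the gas phase into the SMD (solvation model based on density) continuum model of acetonitrile, at B3LYP-D3(BJ)/def2-SVP, in electronic energy: the two values count as about the same. With toluene as the medium, the barrier, counted from the separated molecules, moves by 0.5 kcal/mol on the way from the gas phase into the SMD (solvation model based on density) continuum model of toluene, at B3LYP-D3(BJ)/def2-SVP, in electronic energy: the two values count as about the same.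

The path closes with a -57.5 kcal/mol reaction energy in electronic energy between the minima at the two ends of the path at ωB97M-V/def2-TZVP//B3LYP-D3(BJ)/def2-SVP in the gas phase. The calculation also has a -55.3 kcal/mol reaction energy in electronic energy between the minima at the two ends of the path at B3LYP-D3(BJ)/def2-SVP in the gas phase. The two sides yield a -62.0 kcal/mol reaction energy in electronic energy between the separate, relaxed molecules of the two sides at ωB97M-V/def2-TZVP//B3LYP-D3(BJ)/def2-SVP in the gas phase. The blind forecast of -46.0 kcal/mol for the reaction energy in electronic energy between the separate, relaxed molecules of the two sides at ωB97M-V/def2-TZVP//B3LYP-D3(BJ)/def2-SVP in the gas phase was 16.0 kcal/mol too high.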